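On first seeing `C/C=C(/O)C(=O)NN` next to `CC(NN)C(O)=C=O`, the forecaster thought of a nitrogen sliding from one end of a three-carbon unit to the other. Written with labels the step is `C/[CH:8]=[C:9](/O)[C:4](=[O:3])[NH:2]N>>C[CH:8]([C:9](O)=[C:4]=[O:3])[NH:2]N`.

What the drawings say, for my own orientation. N2 carries the terminal amino group and is bonded to the carbonyl carbon C4. C4 is bonded to C9, which bears the hydroxyl group, and C9 is doubly bonded to C8, which bears the methyl group. In the product N2 stands on C8. So N2-C8 forms and N2-C4 breaks. C9-C8 drops to a single bond and C4-C9 rises to a double bond, which leaves C4 doubly bonded on both sides, to O3 and to C9. Nothing leaves the molecule. The reacting atoms N2, C4, C9 and C8 make a ring of four atoms at the transition state.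

Now the forecaster's reasoning, kept short. The forecaster reasoned that a migration of this kind should be intrinsically difficult. It reasoned that the nitrogen would have to give up its amide-type conjugation with the carbonyl group. The forecaster argued that orbital overlap in a ring of four heavy atoms should be poor for a shift done in one go. The forecaster thought the hydroxyl group on C9 would help somewhat, and it thought the terminal amino group would make N2 slightly keener to attack C8. The methyl group on C8 was expected to count mildly against the attack. From this the forecaster concluded that the barrier should lie where forbidden-type shifts of this sort would lie.

On geometry, the forecaster judged the product to be the poorer-off partner of the two. It reasoned that the transition state should therefore look like the product, that is, late. The new bond was expected to be fairly short, like a stretched single bond, and the old bond was expected to be the longer of the two.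

Then the calculation, item by item. Convention for the energies: unless something else is named, an energy here is an electronic energy at ωB97M-V/def2-TZVP on geometries from B3LYP-D3(BJ)/def2-SVP in the gas phase, and a barrier is counted from the minimum at the reactant end of the path. For the climb the calculation gives a 65.5 kcal/mol barrier in electronic energy above the minimum at the reactant end of the path at ωB97M-V/def2-TZVP//B3LYP-D3(BJ)/def2-SVP in the gas phase. On the barrier: the blind forecast of 52.0 kcal/mol for the barrier in electronic energy above the minimum at the reactant end of the path at ωB97M-V/def2-TZVP//B3LYP-D3(BJ)/def2-SVP in the gas phase came out 13.5 kcal/mol too low.

Next the geometry of the four-atom ring. For the new bond the calculation gives N2-C8 measuring 1.96 Å at the transition state, against N2-C8 measuring 1.46 Å at the product end of the path. On this length: the blind forecast of 1.90 Å for N2-C8 at the transition state came out 0.06 Å too short, which counts as a hit.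

For the old bond the calculation gives N2-C4 measuring 1.52 Å, against N2-C4 measuring 1.37 Å at the reactant end of the path. On this length: the blind forecast of 2.05 Å for N2-C4 at the transition state came out 0.53 Å too long.

How far have the two bonds come in terms of bond order? A note on definitions: bond orders are Wiberg bond orders in the IAO basis and charges are IAO charges, at B3LYP-D3(BJ)/def2-SVP. The saddle point has N2-C8 with a bond order of 0.51 at the transition state and N2-C4 with a bond order of 0.84. Counted as progress, N2-C8 has made 50% of its change in bond order, and N2-C4 has made 31% of its change in bond order. As for the pair, on average the two forming and breaking bonds stand at 40% of their change in bond order. On the position of the transition state along the path: the blind forecast that the transition state would be late does not hold: the transition state is central.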